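Trust nothing that is not drawn. At the reactant end of the path there are two separate molecules, `CC#[N+][S-]` and `C/C=N/c1ccccc1`, and the step as drawn is `C[C:8]#[N+:5][S-:6].C/[CH:7]=[N:1]/c1ccccc1>>C[C:8]1=[N:5][S:6][C@@H:7](C)[N:1]1c1ccccc1`.

The step drawn here, read from left to right, is a 1,3-dipolar cycloaddition of a nitrile sulfide to an imine.

Check the atoms one at a time. In the nitrile sulfide, C8 carries a methyl group and is triply bonded to N5. N5 bears a formal positive charge, and S6, bonded to N5, bears a formal negative one. In the imine, C7 carries a methyl group and a hydrogen and is doubly bonded to N1, and N1 carries the phenyl ring. As drawn at this end, no bond joins the two molecules.

Now the right-hand side. The product holds a new five-membered ring, and the phenyl ring is still in place on its nitrogen. Two bonds form: C8-N1 and S6-C7. N1-C7 drops to a single bond. C8-N5, drawn triple on the left, is drawn double on the right. The formal charges on N5 and S6 are gone from the drawing of the product.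

A drawing carries no energies, and any figure needs its terms fixed before it is accepted. The level is B3LYP-D3(BJ)/def2-SVP in the gas phase and the energies are given in electronic energy, unless something else is named; a barrier is counted from the complex of the two partners. By bond order is meant the Wiberg bond order in the IAO basis.

The pairs to watch are C8 with N1 and S6 with C7. How wide are those two gaps near the opening of the stretch, and at what energy? 2% into the stretch of the path in which the bonds change, the electronic energy at B3LYP-D3(BJ)/def2-SVP in the gas phase stands at 5.1 kcal/mol above the complex of the two partners; C8-N1 is 2.50 Å long (bond order 0.05), S6-C7 is 2.97 Å long (0.08).

A saddle point remains a mere claim until its place is named. Where does the transition state lie? In the calculation, the transition state comes at 23% of the stretch of the path in which the bonds change.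

How high does it stand? The calculation finds a barrier in electronic energy above the complex of the two partners at B3LYP-D3(BJ)/def2-SVP in the gas phase that comes to 10.3 kcal/mol. Beside it stands a barrier in electronic energy above the complex of the two partners at ωB97M-V/def2-TZVP//B3LYP-D3(BJ)/def2-SVP in the gas phase that comes to 12.6 kcal/mol.

How far have the bond changes come at that transition state, then? Judged by how far the bond changes have come at the transition state, 28% on average (under 40% early, over 60% late), the transition state is early; the per cent of the stretch says where it lies on the way, which is another measure. The path runs in one stage.

Follow the same two pairs onward. What do C8-N1 and S6-C7 amount to near the close of the stretch? 99% into the stretch of the path in which the bonds change, the electronic energy at B3LYP-D3(BJ)/def2-SVP in the gas phase stands at 23.0 kcal/mol below the complex of the two partners; C8-N1 is 1.43 Å long (bond order 1.03), S6-C7 is 1.87 Å long (0.93).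

Note that at 99% of that stretch the path is not yet at its end: the energy there lies 3.5 kcal/mol above the minimum at the product end of the path. The step comes out with a reaction energy in electronic energy between the minima at the two ends of the path at B3LYP-D3(BJ)/def2-SVP in the gas phase that comes to -26.5 kcal/mol.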